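Bonds to make and break, read off `NC(=O)[C:9](=[CH2:4])[CH:6](N)[CH3:8]>>NC(=O)[C:9]1([CH3:8])[CH2:4][CH:6]1N`: C6-C4 and C8-C9 form, C6-C8 breaks. A class means here the same pattern of bonds that form, break or change their order, between the same elements; its members are steps of two public data sets, computed anew.

The reactant `[CH2:4]=[C:9](C(N)=O)[CH:6]([CH3:8])N` is an open-chain primary amide with no ring in it and no formal charge. C9 carries three carbon neighbours: the amide carbon, the methylene end C4 through the double bond, and C6 through a single bond. C4 bears two hydrogens and nothing else. C6 holds one hydrogen, an amino group and the methyl carbon C8, alongside its bond to C9. C8 bears three hydrogens, and C6 is its only neighbour besides hydrogen. The amide group and the amino group stand on neighbouring carbons, C9 and C6. No bond to nitrogen or oxygen is among the changes, and every hydrogen stays on the carbon that holds it in the reactant.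

Four carbons take part: C4, C6, C8 and C9. At the saddle point these reacting atoms form a ring of four atoms. C9-C4 drops to a single bond, so the one carbon-carbon double bond of the reactant is lost. The methyl carbon C8 leaves C6 for C9, and C6 takes on C4 as a new neighbour.

What is new in the product `[CH3:8][C:9]1(C(N)=O)[CH2:4][CH:6]1N`, an isomer of the reactant, is a three-membered carbon ring made of C4, C6 and C9. C9 now bears the methyl carbon C8 and the amide group, C6 the amino group and one hydrogen, and C4 two hydrogens.

On geometries from B3LYP-D3(BJ)/def2-SVP throughout: electronic energies in the gas phase, with barriers from the minimum at the reactant end of the path. 72.6 kcal/mol at M06-2X/def2-TZVP, 72.6 kcal/mol at ωB97M-V/def2-TZVP: this step's barrier moves by 0.0 kcal/mol between the two. Its class, 256 steps computed alike, has a median of +0.8 kcal/mol for that change, with eight of ten from -0.4 kcal/mol to +2.1 kcal/mol: this step lies inside that span. What to allow for on a next step of this class computed alike: 1.3 kcal/mol around the barrier at M06-2X/def2-TZVP with the class's median added, as in eight of ten or more of these steps. This step's own sum, 73.4 kcal/mol, misses its barrier at ωB97M-V/def2-TZVP by 0.8 kcal/mol: within the allowance; with nothing added the two barriers lie 0.0 kcal/mol apart; this step is one of the 256 steps counted.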